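How high is the barrier for `C[C@@H:5]([OH:9])[C@@H:2](C)[C:8](=O)O>>C/[CH:5]=[CH:2]/C.O=[C:8](O)[OH:9]`, and what does its transition state look like?

The forecaster reasoned at once that a beta-hydroxy acid was falling apart into an alkene and carbonic acid in one stage. The labels let you follow the bonds: C8-O9 forms, C5-O9 breaks, C2-C8 breaks, and C5-C2 rises to a double bond. The reacting atoms C2, C5, O9 and C8 make a ring of four atoms. The forecaster judged such four-center steps electronically unfavorable. It reasoned that the orbital phases of the breaking and forming bonds could not all match in that ring. The barrier should therefore stand above that of a six-center fragmentation, and the forecaster expected nothing here to relieve that. The forecaster assumed that the carboxyl carbon C8 would accept O9 readily. It expected the closed-shell carbonic acid to keep the overall energy change close to thermoneutral. The forecaster pictured C5-O9 as strongly stretched at the transition state, and it expected C8-O9 to be somewhat shorter than that because the carboxyl carbon was a good acceptor. The forecaster concluded that three bonds changing in concert and a nearly thermoneutral energy change would put the transition state at the center of the path.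

Now to the calculation, one item at a time, beginning with the energy. The level is ωB97M-V/def2-TZVP//B3LYP-D3(BJ)/def2-SVP in the gas phase and the energies are given in electronic energy, unless something else is named; a barrier is counted from the minimum at the reactant end of the path. The step costs a 70.0 kcal/mol barrier in electronic energy above the minimum at the reactant end of the path at ωB97M-V/def2-TZVP//B3LYP-D3(BJ)/def2-SVP in the gas phase. The blind forecast of 62.0 kcal/mol for the barrier in electronic energy above the minimum at the reactant end of the path at ωB97M-V/def2-TZVP//B3LYP-D3(BJ)/def2-SVP in the gas phase was 8.0 kcal/mol too low.

Turn next to the carbon-oxygen bond that breaks. The calculation starts it with C5-O9 measuring 1.44 Å at the reactant end of the path and carries it to C5-O9 measuring 2.00 Å at the transition state. The forecast of 1.95 Å for C5-O9 was 0.05 Å too short, which counts as a hit.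

The new carbon-oxygen bond is the natural partner to look at. The optimised structure has C8-O9 measuring 1.61 Å. The forecast of 1.85 Å for C8-O9 was 0.24 Å too long. The same bond ends with C8-O9 measuring 1.35 Å at the product end of the path.

That leaves the carbon-carbon bond that breaks, which goes from C2-C8 measuring 1.54 Å at the reactant end of the path to C2-C8 measuring 1.82 Å at the transition state.

Lengths are one view of the saddle point, and bond orders are another. Charges are IAO charges and bond orders are Wiberg bond orders in the IAO basis, at B3LYP-D3(BJ)/def2-SVP. The three bonds that form or break come out with a C8-O9 bond order of 0.63 at the transition state, a C2-C8 bond order of 0.56 and a C5-O9 bond order of 0.34. The bond between the two alkene carbons shows a C5-C2 bond order of 1.25.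

Now look at the atoms that part company. The oxygen has O9 with a charge of -0.52 e at the reactant end of the path and O9 with a charge of -0.56 e at the transition state. The carbon it leaves has C5 with a charge of 0.10 e at the reactant end of the path and C5 with a charge of 0.11 e at the transition state.

Finally, put the bond orders on a common scale. C8-O9 has covered 60% of the way to its product bond order, and C5-O9 has covered 64% of the way to its product bond order. C2-C8 has covered 41% of the way to its product bond order. C5-O9 is further along than C2-C8 at the transition state, and along the path C8-O9 and C5-O9 change together. On average the three forming and breaking bonds stand at 55% of their change in bond order at the transition state. The path has a single stage, with a synchronicity of 0.87 at the transition state. The blind forecast that the transition state would be central holds: the transition state is central.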